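I begin with what the forecaster had in front of it. It saw no number of the calculation. It saw the structures, the bonds that change, the level, the medium and the question. The reaction as drawn is `Cl[C:6]([CH:4]=[CH2:7])=[CH2:3].O=[N+]([O-])/[CH:5]=[CH:9]/C(F)(F)F>>O=[N+]([O-])[C@@H:5]1[CH2:3][C:6](Cl)=[CH:4][CH2:7][C@H:9]1C(F)(F)F`. As drawn, from left to right, this step is a Diels-Alder reaction. Partner A is `[CH2:7]=[CH:4][C:6](=[CH2:3])Cl`, which bears C3, C4, C6 and C7, and partner B is `O=[N+]([O-])/[CH:5]=[CH:9]/C(F)(F)F`, which bears C5 and C9.

I read the drawing atom by atom, and I commit to it before anything else. C6 carries the chlorine. C5 carries the nitro group, and C9 carries the trifluoromethyl group. C3 and C7 are the two methylene ends of partner A. C7-C9 forms and C3-C5 forms. A ring of six carbons closes through C5, C3, C6, C4, C7 and C9. C4-C6 rises to a double bond. C7-C4 drops to a single bond, C6-C3 drops to a single bond and C9-C5 drops to a single bond. That is all the drawing tells me.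

Now the forecaster's reasoning, kept apart from the numbers. The forecaster reasoned that the nitro group and the trifluoromethyl group would pull electrons out of the double bond of partner B, and that this should make the step easier. The forecaster judged that the chlorine would leave partner A only mildly nucleophilic. The forecaster argued that C3 would be its more nucleophilic end. It thought that C5 would be the less electrophilic end of partner B, and that pairing C3 with C5 would raise the barrier somewhat. The forecaster reasoned that C9 would be the electrophilic site. It expected C7-C9 to be well along in bonding at the saddle point. It expected C3-C5 to lag far behind and to be much longer. The forecaster concluded that the transition state would be early, with one bond long and partner A only slightly distorted. It also guessed a single figure for the barrier with zero-point correction.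

Now I go to the saddle point, one new bond at a time. The optimised structure has a C7-C9 distance of 2.19 Å at the transition state. The forecast of 2.15 Å for C7-C9 turned out 0.04 Å too short, which counts as a hit. The calculation also has a C3-C5 distance of 2.38 Å. The forecast of 2.55 Å for C3-C5 turned out 0.17 Å too long. For scale I look at the product, which has a C7-C9 distance of 1.55 Å at the product end of the path and a C3-C5 distance of 1.54 Å.

Distances are one measure of progress. Bond orders are the next one, and charges are IAO charges and bond orders are Wiberg bond orders in the IAO basis, at B3LYP-D3(BJ)/def2-SVP. The new bonds stand as C7-C9 with a bond order of 0.36 at the transition state and C3-C5 with a bond order of 0.27. In partner A, I read C4-C6 with a bond order of 1.30, C7-C4 with a bond order of 1.52 and C6-C3 with a bond order of 1.55. In partner B, I read C9-C5 with a bond order of 1.48. Now I turn those into progress. C7-C9 has covered 36% of the way to its product bond order, and C3-C5 has covered 27% of the way to its product bond order. The two forming bonds have made 32% of their change in bond order on average. The computed path has a synchronicity of 0.86 at the transition state. What does the path look like as a whole? Along the path the bonds change in one stage. Now the place of the saddle point on the path: the blind forecast that the transition state would be early holds: the saddle point is early.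

Energies come next, and I fix the terms. Here the level is ωB97M-V/def2-TZVP//B3LYP-D3(BJ)/def2-SVP in the gas phase, energies are told in electronic energy with zero-point energy and a barrier is measured from the separated molecules, save where something else is named. I start with the orbitals of the separate molecules. Partner A has the HOMO of partner A at -6.7 eV at B3LYP-D3(BJ)/def2-SVP and the LUMO of partner A at -1.3 eV at B3LYP-D3(BJ)/def2-SVP. Partner B has the HOMO of partner B at -8.7 eV at B3LYP-D3(BJ)/def2-SVP and the LUMO of partner B at -3.3 eV at B3LYP-D3(BJ)/def2-SVP. Across the two molecules, the gap from the HOMO of partner B to the LUMO of partner A at B3LYP-D3(BJ)/def2-SVP, 7.4 eV, is larger than the gap from the HOMO of partner A to the LUMO of partner B at B3LYP-D3(BJ)/def2-SVP, 3.4 eV.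

Then I ask what it costs to reach the saddle point. The electronic distortion energy of partner B at B3LYP-D3(BJ)/def2-SVP in the gas phase, 10.8 kcal/mol, is smaller than that of partner A, 16.4 kcal/mol. The 16.4 kcal/mol of electronic energy to distort partner A, the 10.8 kcal/mol of electronic energy to distort partner B and the electronic interaction energy of -21.6 kcal/mol between them add up to the barrier of 5.6 kcal/mol in electronic energy above the separated molecules at B3LYP-D3(BJ)/def2-SVP in the gas phase. I check the medium as well. Going from the gas phase to the SMD (solvation model based on density) continuum model of acetonitrile at B3LYP-D3(BJ)/def2-SVP, in electronic energy, moves the barrier, counted from the separated molecules, by 0.3 kcal/mol: the two values count as about the same. The step as a whole carries a reaction energy that comes to -49.3 kcal/mol between the separate, relaxed molecules of the two sides, in electronic energy with zero-point energy at ωB97M-V/def2-TZVP//B3LYP-D3(BJ)/def2-SVP in the gas phase.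

One question remains, the height of the barrier across the functionals. On the geometries optimised at B3LYP-D3(BJ)/def2-SVP, the saddle point's and those of the minima on both sides, the barrier in electronic energy with zero-point energy above the separated molecules in the gas phase comes to 7.3 kcal/mol at B3LYP-D3(BJ)/def2-SVP, 17.1 kcal/mol at B3LYP/6-31G(d), 9.0 kcal/mol at M06-2X/6-31G(d), 11.6 kcal/mol at ωB97X-D/def2-SVP and 14.6 kcal/mol at ωB97M-V/def2-TZVP. The blind forecast of 16.0 kcal/mol for the barrier in electronic energy with zero-point energy above the separated molecules at ωB97M-V/def2-TZVP//B3LYP-D3(BJ)/def2-SVP in the gas phase turned out 1.4 kcal/mol too high, which counts as a hit.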